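Notes to self on `[CH:4]#[N+:8][O-:1].CC(=O)/[CH:2]=[CH:9]/C(F)(F)F>>CC(=O)[C@@H:2]1[O:1][N:8]=[CH:4][C@H:9]1C(F)(F)F`. Start with the groups on the reacting atoms. The dipole `[CH:4]#[N+:8][O-:1]` is small: C4 carries only a hydrogen, N8 has the formal positive charge and O1 the negative one. In the alkene `CC(=O)/[CH:2]=[CH:9]/C(F)(F)F` the acetyl group sits on C2 and the trifluoromethyl group on C9. O1-C2 forms and C4-C9 forms, so a five-membered ring closes in `CC(=O)[C@@H]1ON=C[C@H]1C(F)(F)F`. The reacting atoms form a ring of five atoms at the transition state, and there the acetyl carbonyl group is s-cis to the reacting double bond beside it.

Before any energy, the view from the structures alone. The forecaster reasoned that a small dipole should add readily even to a plain alkene. It reasoned that the two groups on the alkene pull electrons away, so the barrier should come out somewhat below that of an unactivated alkene. For the reaction energy the forecaster argued that pi bonds are traded for two sigma bonds, so the step should release a lot of energy. It thought that the lost conjugation of the enone would take a little of this back.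

Convention for what comes next: barriers are counted from the separated molecules; unless something else is named they are given in electronic energy, in the gas phase, at ωB97M-V/def2-TZVP//B3LYP-D3(BJ)/def2-SVP. For this saddle point the calculation finds a barrier of 9.1 kcal/mol in electronic energy above the separated molecules at ωB97M-V/def2-TZVP//B3LYP-D3(BJ)/def2-SVP in the gas phase. On the barrier, the blind forecast of 9.0 kcal/mol for the barrier in electronic energy above the separated molecules at ωB97M-V/def2-TZVP//B3LYP-D3(BJ)/def2-SVP in the gas phase came out 0.1 kcal/mol too low, which counts as a hit. The product side enters with a reaction energy in electronic energy between the separate, relaxed molecules of the two sides at ωB97M-V/def2-TZVP//B3LYP-D3(BJ)/def2-SVP in the gas phase that comes to -49.6 kcal/mol. The blind forecast of -43.0 kcal/mol for the reaction energy in electronic energy between the separate, relaxed molecules of the two sides at ωB97M-V/def2-TZVP//B3LYP-D3(BJ)/def2-SVP in the gas phase came out 6.6 kcal/mol too high.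

Now the starting point of the count. The two partners form a complex on the way in, and from that zero the same saddle point has a barrier of 14.8 kcal/mol in electronic energy above the complex of the two partners at ωB97M-V/def2-TZVP//B3LYP-D3(BJ)/def2-SVP in the gas phase. At the level of the geometry itself, counted from the complex of the two partners the barrier in electronic energy at B3LYP-D3(BJ)/def2-SVP in the gas phase is 7.4 kcal/mol higher than counted from the separated molecules. One caution: in a basis of this size each partner borrows the other's basis functions once the two are close, which lowers the complex and the transition state by a few kcal/mol against the separated molecules (basis-set superposition).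

Then the level of theory, geometries untouched: with the saddle point and the minima on both sides kept as optimised at B3LYP-D3(BJ)/def2-SVP, the barrier in electronic energy above the separated molecules in the gas phase comes to 4.2 kcal/mol at B3LYP-D3(BJ)/def2-SVP, 7.0 kcal/mol at M06-2X/6-31G(d), 7.9 kcal/mol at ωB97X-D/def2-SVP, 11.4 kcal/mol at ωB97X-D/def2-TZVP and 9.1 kcal/mol at ωB97M-V/def2-TZVP. Written as shifts against the geometry's own level, going from B3LYP-D3(BJ)/def2-SVP to M06-2X/6-31G(d)//B3LYP-D3(BJ)/def2-SVP, in electronic energy in the gas phase, raises the barrier, counted from the separated molecules, by 2.8 kcal/mol. Keeping the small basis, going from B3LYP-D3(BJ)/def2-SVP to ωB97X-D/def2-SVP//B3LYP-D3(BJ)/def2-SVP, in electronic energy in the gas phase, raises the barrier, counted from the separated molecules, by 3.8 kcal/mol. With that functional in the triple-zeta basis, going from B3LYP-D3(BJ)/def2-SVP to ωB97X-D/def2-TZVP//B3LYP-D3(BJ)/def2-SVP, in electronic energy in the gas phase, raises the barrier, counted from the separated molecules, by 7.2 kcal/mol.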